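In `O=[N+]([O-])/[CH:4]=[CH:1]/[CH:3]=[CH2:8].Fc1ccc(C[CH:6]=[O:7])cc1>>O=[N+]([O-])[C@@H:4]1[CH:1]=[CH:3][CH2:8][C@@H:6](Cc2ccc(F)cc2)[O:7]1`, a nitro group sits on C4, one end of the four-carbon chain, and the other end, C8, is a plain methylene carbon. C1 and C3 lie between them. The second molecule is an aldehyde: C6 is the carbonyl carbon, doubly bonded to O7, and it carries a methylene group leading to a para-fluorophenyl ring. The structures call for two new bonds, C8-C6 and C4-O7, which close a six-membered ring containing O7. C6-O7 drops to a single bond, C1-C4 and C8-C3 drop to single bonds, and C3-C1 rises to a double bond.

The step drawn here, read from left to right, is a hetero-Diels-Alder reaction of a diene with a heterodienophile.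

The forecaster reasoned that the nitro group would activate the diene toward a nucleophilic partner, but that an aldehyde oxygen would be only a weak donor. It judged the electronic match to be modest. A further cost was expected from the s-cis conformation that the diene would have to adopt. For the overall energy, the forecaster reasoned that forming a carbon-oxygen single bond from a carbonyl would pay less than forming a carbon-carbon single bond. It thought that lost conjugation between the nitro group and the diene would reduce the driving force further. It expected a downhill reaction, with less driving force than an all-carbon one.

For what follows, here the level is ωB97M-V/def2-TZVP//B3LYP-D3(BJ)/def2-SVP in the gas phase, energies are told in electronic energy and a barrier is measured from the separated molecules, save where something else is named. At the exo saddle point, where the reacting atoms form a ring of six atoms, the calculation finds a 26.2 kcal/mol barrier at ωB97M-V/def2-TZVP//B3LYP-D3(BJ)/def2-SVP in the gas phase, in electronic energy, above the separated molecules. The blind forecast of 24.0 kcal/mol for the barrier in electronic energy above the separated molecules at ωB97M-V/def2-TZVP//B3LYP-D3(BJ)/def2-SVP in the gas phase proved 2.2 kcal/mol too low.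

The same saddle point carries other numbers under other kinds of energy. The first step on this ladder is a 28.3 kcal/mol barrier at ωB97M-V/def2-TZVP//B3LYP-D3(BJ)/def2-SVP in the gas phase, in electronic energy with zero-point energy, above the separated molecules. Next comes a 27.2 kcal/mol barrier at ωB97M-V/def2-TZVP//B3LYP-D3(BJ)/def2-SVP in the gas phase, in enthalpy, above the separated molecules. The free energy of activation is the free-energy difference between the saddle point and the starting molecules, the quantity that transition-state theory links to a rate constant. In its plainest form the calculation gives a 43.0 kcal/mol barrier at ωB97M-V/def2-TZVP//B3LYP-D3(BJ)/def2-SVP in the gas phase, in free energy (harmonic, 1 atm), above the separated molecules. A different treatment of the low modes gives a 43.5 kcal/mol barrier at ωB97M-V/def2-TZVP//B3LYP-D3(BJ)/def2-SVP in the gas phase, in free energy (low modes after Grimme, 1 atm), above the separated molecules. A change of standard state gives a 41.1 kcal/mol barrier at ωB97M-V/def2-TZVP//B3LYP-D3(BJ)/def2-SVP in the gas phase, in free energy (harmonic, 1 M), above the separated molecules. The same change, applied to the low-mode treatment, gives a 41.6 kcal/mol barrier at ωB97M-V/def2-TZVP//B3LYP-D3(BJ)/def2-SVP in the gas phase, in free energy (low modes after Grimme, 1 M), above the separated molecules.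

The method can be varied as well. Level after level on the same structures (the saddle point and the minima on both sides, from B3LYP-D3(BJ)/def2-SVP), the barrier in electronic energy above the separated molecules in the gas phase reads 20.0 kcal/mol at B3LYP-D3(BJ)/def2-SVP, 17.8 kcal/mol at PBE0-D3(BJ)/def2-SVP, 26.4 kcal/mol at ωB97X-D/6-311+G(d,p) and 26.2 kcal/mol at ωB97M-V/def2-TZVP. Set against B3LYP-D3(BJ)/def2-SVP, PBE0-D3(BJ)/def2-SVP//B3LYP-D3(BJ)/def2-SVP lowers the barrier, counted from the separated molecules, by 2.2 kcal/mol; both barriers are in electronic energy in the gas phase. In the second comparison, set against B3LYP-D3(BJ)/def2-SVP, ωB97X-D/6-311+G(d,p)//B3LYP-D3(BJ)/def2-SVP raises the barrier, counted from the separated molecules, by 6.4 kcal/mol; both barriers are in electronic energy in the gas phase.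

The step leads to the ring `O=[N+]([O-])[C@@H]1C=CC[C@@H](Cc2ccc(F)cc2)O1`. The path closes with a -28.9 kcal/mol reaction energy at ωB97M-V/def2-TZVP//B3LYP-D3(BJ)/def2-SVP in the gas phase, in electronic energy, between the minima at the two ends of the path. The same minima also give a -26.2 kcal/mol reaction energy at B3LYP-D3(BJ)/def2-SVP in the gas phase, in electronic energy, between the minima at the two ends of the path. The two sides also show a -32.6 kcal/mol reaction energy at ωB97M-V/def2-TZVP//B3LYP-D3(BJ)/def2-SVP in the gas phase, in electronic energy, between the separate, relaxed molecules of the two sides. The blind forecast of -17.0 kcal/mol for the reaction energy in electronic energy between the separate, relaxed molecules of the two sides at ωB97M-V/def2-TZVP//B3LYP-D3(BJ)/def2-SVP in the gas phase proved 15.6 kcal/mol too high.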